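Two bonds have to be made and one has to be broken in `CC(C)(c1cccc(F)c1)[C:2]#[CH:4].C[S:5][OH:3]>>CC(C)(c1cccc(F)c1)[C:2](=[CH2:4])[S@@:5](C)=[O:3]`: C4-H3 forms, C2-S5 forms, and O3-H3 breaks. The step drawn here, read from left to right, is a syn addition of a sulfenic acid to an alkyne over five centres, giving the vinyl sulfoxide. On the left, C2 carries a carbon with two methyl groups and a benzene ring with fluorine in the meta position, while C4 is the alkyne end with its own hydrogen. In the other molecule, S5 holds a methyl group and O3, and O3 holds H3. On the right, the former H3 stands on C4, which is now a methylene end, and S5 stands on C2 with its methyl group and O3 still attached. C4-C2 drops to a double bond, and S5-O3 rises to a double bond.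

The saddle point and the minima on both sides were optimised at B3LYP-D3(BJ)/def2-SVP, and each of the other levels here is a single point on those geometries. How high is the barrier at the level of the geometry? What do the other levels give for this same saddle point? What is the energy of the whole step at each level? And how far does each barrier stand from the one at the geometry's own level?

Here the level is B3LYP-D3(BJ)/def2-SVP in the gas phase, energies are told in electronic energy and a barrier is measured from the separated molecules, save where something else is named. The calculation starts from a 3.5 kcal/mol barrier at B3LYP-D3(BJ)/def2-SVP in the gas phase, in electronic energy, above the separated molecules. A single point with the second functional, on the same basis set, gives a 0.9 kcal/mol barrier at PBE0-D3(BJ)/def2-SVP//B3LYP-D3(BJ)/def2-SVP in the gas phase, in electronic energy, above the separated molecules. The same saddle point also carries an 11.7 kcal/mol barrier at PBE0-D3(BJ)/def2-SVP//B3LYP-D3(BJ)/def2-SVP in the gas phase, in electronic energy, above the complex of the two partners. One caution: in a basis of this size each partner borrows the other's basis functions once the two are close, which lowers the complex and the transition state by a few kcal/mol against the separated molecules (basis-set superposition). Keeping that functional and changing the basis set brings a 2.5 kcal/mol barrier at PBE0-D3(BJ)/def2-TZVP//B3LYP-D3(BJ)/def2-SVP in the gas phase, in electronic energy, above the separated molecules. The third functional comes with two basis sets, and the one gives a 12.0 kcal/mol barrier at ωB97X-D/6-311+G(d,p)//B3LYP-D3(BJ)/def2-SVP in the gas phase, in electronic energy, above the separated molecules. Its other basis set gives a 10.0 kcal/mol barrier at ωB97X-D/def2-TZVP//B3LYP-D3(BJ)/def2-SVP in the gas phase, in electronic energy, above the separated molecules.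

Now the reaction energies, in the same order of levels. The geometry's own level has a reaction energy of -27.6 kcal/mol at B3LYP-D3(BJ)/def2-SVP in the gas phase, in electronic energy, between the separate, relaxed molecules of the two sides. The second functional has a reaction energy of -32.0 kcal/mol at PBE0-D3(BJ)/def2-SVP//B3LYP-D3(BJ)/def2-SVP in the gas phase, in electronic energy, between the separate, relaxed molecules of the two sides, and with its other basis set a reaction energy of -37.2 kcal/mol at PBE0-D3(BJ)/def2-TZVP//B3LYP-D3(BJ)/def2-SVP in the gas phase, in electronic energy, between the separate, relaxed molecules of the two sides. The third functional has a reaction energy of -24.5 kcal/mol at ωB97X-D/6-311+G(d,p)//B3LYP-D3(BJ)/def2-SVP in the gas phase, in electronic energy, between the separate, relaxed molecules of the two sides, and with its other basis set a reaction energy of -32.0 kcal/mol at ωB97X-D/def2-TZVP//B3LYP-D3(BJ)/def2-SVP in the gas phase, in electronic energy, between the separate, relaxed molecules of the two sides.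

Back to the barrier, with each single point set beside the geometry's own level. For the second functional, going from B3LYP-D3(BJ)/def2-SVP to PBE0-D3(BJ)/def2-SVP//B3LYP-D3(BJ)/def2-SVP, in electronic energy in the gas phase, lowers the barrier, counted from the separated molecules, by 2.6 kcal/mol. With its other basis set, going from B3LYP-D3(BJ)/def2-SVP to PBE0-D3(BJ)/def2-TZVP//B3LYP-D3(BJ)/def2-SVP, in electronic energy in the gas phase, moves the barrier, counted from the separated molecules, by 1.0 kcal/mol: the two values count as about the same. For the third functional, going from B3LYP-D3(BJ)/def2-SVP to ωB97X-D/6-311+G(d,p)//B3LYP-D3(BJ)/def2-SVP, in electronic energy in the gas phase, raises the barrier, counted from the separated molecules, by 8.5 kcal/mol. With its other basis set, going from B3LYP-D3(BJ)/def2-SVP to ωB97X-D/def2-TZVP//B3LYP-D3(BJ)/def2-SVP, in electronic energy in the gas phase, raises the barrier, counted from the separated molecules, by 6.5 kcal/mol.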